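`C[C@@:9]1(c2cccc([N+](=O)[O-])c2)[CH:8]=[CH:4][CH2:3]1>>C/[C:9](c1cccc([N+](=O)[O-])c1)=[CH:8]/[CH:4]=[CH2:3]`

`C[C@@:9]1(CO)[CH:8]=[CH:4][CH2:3]1>>C/[C:9](CO)=[CH:8]/[CH:4]=[CH2:3]`

One class holds both reactions shown: taken from left to right as drawn, either one is an electrocyclic ring opening of a cyclobutene.

The single change between the two structures is the group on C9: a 3-nitrophenyl group in the 3-nitrophenyl member, a hydroxymethyl group in the hydroxymethyl member. On the left-hand side of each reaction stands a cyclobutene, a four-membered carbon ring with one double bond. Its ring runs from C9, which also carries a methyl group, through C8 and C4 to the methylene carbon C3, and C8-C4 is the double bond of the ring. On the right-hand side stands an open-chain diene, with the carbon chain C9, C8, C4, C3 ending in a methylene group at C3. The bond C9-C3 is lost. C9-C8 rises to a double bond, C4-C3 rises to a double bond, and C8-C4 drops to a single bond. The changed group sits directly on C9, an atom whose bonds change. On the left-hand side, C9 is the ring carbon at one end of C9-C3; on the right-hand side, it is one end of the double bond C9-C8. In the 3-nitrophenyl member, a carbon of the benzene ring is bonded to C9, and the nitro group stands meta to that carbon. In the hydroxymethyl member, a methylene carbon bearing the hydroxyl group is bonded to C9.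

A reaction energy is, for both members, the difference between the reactant and the product, each at its lowest located minimum, left-hand side subtracted from right-hand side; in the solvent model no structure is relaxed again: reactants and products stand as optimised in the gas phase; the level B3LYP-D3(BJ)/def2-SVP and electronic energy are common to the four reaction energies; lower means more negative or less positive, and a lower member is named only where the two differ by more than 1.0 kcal/mol.

For the reaction energy in the gas phase the calculation returns -15.0 kcal/mol for the 3-nitrophenyl member and -11.4 kcal/mol for the hydroxymethyl member: a difference of 3.6 kcal/mol, and the 3-nitrophenyl member lies lower.

Taken in a conductor-like polarizable continuum model of acetonitrile, the reaction energy is -15.6 kcal/mol in the 3-nitrophenyl member's case and -12.6 kcal/mol in the hydroxymethyl member's; the two differ by 3.0 kcal/mol, with the 3-nitrophenyl member the lower.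

Subtracting the 3-nitrophenyl member's reaction energy from the hydroxymethyl member's gives the energy of a formal exchange: the hydroxymethyl member's reaction forwards, the 3-nitrophenyl member's backwards.

On going from the gas phase to the conductor-like model of acetonitrile the reaction energy of the 3-nitrophenyl member shifts by -0.6 kcal/mol, the one of the hydroxymethyl member by -1.2 kcal/mol; the difference reads +3.6 kcal/mol in the gas phase and +3.0 kcal/mol in the conductor-like model of acetonitrile and so changes by 0.6 kcal/mol.

The count for this class covers 177 pairs built from 120 reactions: a reaction energy shifts by 0.6 kcal/mol in the median, a difference by 0.3 kcal/mol (sizes only); eight in ten differences change by 0.7 kcal/mol at most; a lower member is named in the gas phase in 114 pairs; in the conductor-like model of acetonitrile that member stays lower in 107, gives way in none, and the call is too close in 7; that count includes this pair.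

If a further pair from the class is to be judged, take the difference as it stands in the gas phase and use that value in the conductor-like model of acetonitrile: eight pairs out of ten stay within 0.7 kcal/mol; the lower member stays the lower in 107 of 114 pairs that can be ranked; single reaction energies are shifted at least twice as much, 0.6 kcal/mol against 0.3 kcal/mol in the median; agreement between the two settings is counted; the accuracy of the continuum model is a separate matter.

This pair: a change of 0.6 kcal/mol in the difference, within the 0.7 kcal/mol that covers eight pairs in ten; the 3-nitrophenyl member stays the lower member, in the gas phase and in the conductor-like model of acetonitrile.

How often such an estimate holds was counted on some computed cases of the class; for further cases it may hold less often.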